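Let us put the two partners on the board, `[OH:1][CH:3]1C[O:6]1` and `[H]/N=[CH:9]\[CH2:7]C`, and read what sits where. The three-membered ring of the left-hand molecule holds O6, C3 and an unlabelled methylene carbon, and C3 carries a hydroxyl group made of O1 and H1. In the right-hand molecule C9 is the imine carbon, double-bonded to a nitrogen that bears a hydrogen. C9 is joined to C7, a methylene carbon carrying a methyl group. The whole change on the board is `C1[O:6][CH:3]1[OH:1].[H]/N=[CH:9]\[CH2:7]C>>[H]/N=[CH:9]\[O:6]C[CH:3]=[O:1].C[CH3:7]`. Reading across, H1-C7 and O6-C9 form, O1-H1, C3-O6 and C7-C9 break, and C3-O1 rises to a double bond. The reacting atoms form a ring of six atoms at the transition state.

What would one expect from these structures alone? The forecaster reasoned that the barrier would be set by the cost of breaking an unactivated carbon-carbon bond and delivering H1 to an alkyl carbon. The opening of the ring and the new carbonyl at C3 should repay only part of that. For the hydrogen, the forecaster expected O1-H1 to lengthen first as O1 gained carbonyl character. H1-C7 should form only once C7-C9 was largely stretched. Both the scission and the arrival of H1 at C7 were expected deep into the path, so the transition state should be late. The forecaster pictured a path in two stages. Ring opening and the attack of O6 on C9 would come as the first stage. Scission of C7-C9 with delivery of H1 would come as the second.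

Two conventions go up on the board before we turn to the calculation. Barriers are counted from the complex of the two partners; unless something else is named they are given in electronic energy, in the gas phase, at B3LYP-D3(BJ)/def2-SVP. By bond order is meant the Wiberg bond order in the IAO basis.

Where does the transition state lie? The transition state comes at 44% of the stretch of the path in which the bonds change. Our eyes go to H1, between O1 and C7, and to the gap from O6 to C9. 44% into the stretch of the path in which the bonds change, the electronic energy at B3LYP-D3(BJ)/def2-SVP in the gas phase stands at 87.6 kcal/mol above the complex of the two partners; H1-C7 is 1.30 Å long (bond order 0.49), O6-C9 is 2.05 Å long (0.28), O1-H1 is 1.34 Å long (0.31), C3-O6 is 1.64 Å long (0.63), C7-C9 is 2.16 Å long (0.35).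

How high is this pass? We arrive at a 94.5 kcal/mol barrier in electronic energy above the complex of the two partners at ωB97M-V/def2-TZVP//B3LYP-D3(BJ)/def2-SVP in the gas phase. Next to it stands an 87.6 kcal/mol barrier in electronic energy above the complex of the two partners at B3LYP-D3(BJ)/def2-SVP in the gas phase. The blind forecast of 55.0 kcal/mol for the barrier in electronic energy above the complex of the two partners at B3LYP-D3(BJ)/def2-SVP in the gas phase lies 32.6 kcal/mol under the calculated value. The position of the saddle point: the blind forecast that the transition state would be late does not hold: the several forming and breaking bonds have made 48% of their change in bond order at the transition state, on average: by that measure (under 40% early, over 60% late) it is central; where it lies on the way, in per cent of the stretch, is another measure.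

Do the bonds change together or one after the other? Along the path C7-C9 changes before O6-C9. C7-C9 is half changed at 39% of the stretch of the path in which the bonds change, and O6-C9 is half changed at 62% of that stretch. The forecast that the attack of O6 on C9 would come before the scission of C7-C9 does not hold. As for H1, the blind forecast that O1-H1 would change before H1-C7 along the path stays open: the calculation does not settle it. The forecast that the path would run in two stages does not hold: the path has a single stage.

Now we read O6-C9 and C3-O6 once again, along with the other three bonds. 97% into the stretch of the path in which the bonds change, the electronic energy at B3LYP-D3(BJ)/def2-SVP in the gas phase stands at 13.9 kcal/mol above the complex of the two partners; H1-C7 is 1.08 Å long (bond order 0.91), O6-C9 is 1.51 Å long (0.91), O1-H1 is 1.88 Å long (0.03), C3-O6 is 2.08 Å long (0.10), C7-C9 is 2.65 Å long (0.02).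

At 97% of that stretch the path is not yet at its end: the energy there lies 32.8 kcal/mol above the minimum at the product end of the path. The path carries a reaction energy of -18.9 kcal/mol in electronic energy between the minima at the two ends of the path at B3LYP-D3(BJ)/def2-SVP in the gas phase.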